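What happens to this small ring when it opens, and how high is the climb on the way?

Let us start from the drawing: `[CH:5]1=[N:2][CH2:6][CH2:7]1>>[CH:5]([N:2]=[CH2:6])=[CH2:7]`. On the left stands a ring of four atoms, C5, N2, C6 and C7. Nothing sits on that ring but hydrogen. C5 carries one hydrogen, C6 and C7 are methylene groups, and N2 carries none. N2 is joined to C5 by a double bond and to C6 by a single bond. The two methylene carbons are bonded to each other, with C6 next to the nitrogen and C7 next to C5. On the right the ring is gone, and the same four heavy atoms stand in an open chain, C7, C5, N2, C6, with a double bond at each end of it.

Now lay the two drawings side by side. C7-C6 breaks. C7-C5 rises to a double bond. N2-C6 rises to a double bond. C5-N2 drops to a single bond. So one bond breaks, and the other three change their order.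

As drawn, from left to right, this step is a four-electron ring opening of a 1-azetine.

What might one expect from these structures alone? The forecaster reasoned that the barrier would be set by the cost of breaking a carbon-carbon single bond while the new pi bonds were still forming. It thought that the nitrogen would make the ring a little weaker than its all-carbon counterpart. It also thought that the nitrogen lone pair would ease the twisting of the end next to it, so it expected a barrier somewhat under that of the all-carbon case. A well-stabilised product should keep the transition state from being late. A strong carbon-carbon bond should have to stretch before the pi system took over, so the transition state should not be early either. The forecaster concluded that the transition state would be central. It pictured bond breaking and twisting going along with each other through a single saddle with no intermediate, which would give a path in one stage.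

Now for the calculation, and first for what its figures mean: energies are given in electronic energy at B3LYP-D3(BJ)/def2-SVP in the gas phase, unless something else is named, and a barrier is counted from the minimum at the reactant end of the path. Also, by bond order is meant the Wiberg bond order in the IAO basis.

Let us walk the path from the reactant end. The bond to watch is C7-C6, the one that breaks. Where along the way does the summit stand, and what does that bond look like there? The transition state lies at 41% of the stretch of the path in which the bonds change. At that summit, at 41% of the stretch of the path in which the bonds change the electronic energy at B3LYP-D3(BJ)/def2-SVP in the gas phase is 34.0 kcal/mol above the minimum at the reactant end of the path, with C7-C6 at 2.10 Å (bond order 0.62).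

As to the place of the saddle point along the path: the blind forecast that the transition state would be central holds: judged by how far the bond changes have come, the transition state is central.

How high is the climb, then? In the calculation it comes out as a barrier of 34.0 kcal/mol in electronic energy above the minimum at the reactant end of the path at B3LYP-D3(BJ)/def2-SVP in the gas phase. A second evaluation gives a barrier of 36.4 kcal/mol in electronic energy above the minimum at the reactant end of the path at ωB97M-V/def2-TZVP//B3LYP-D3(BJ)/def2-SVP in the gas phase.

On the height of the climb, the blind forecast of 30.0 kcal/mol for the barrier in electronic energy above the minimum at the reactant end of the path at B3LYP-D3(BJ)/def2-SVP in the gas phase lies 4.0 kcal/mol under the calculated value.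

The blind forecast that the path would run in one stage holds: the path runs in one stage.

Now cross over the summit and keep your eye on the same bond. Where does it reach the middle of its change? C7-C6 is half changed at 47% of the stretch of the path in which the bonds change.

The last stop lies near the close of the stretch, and it shows the ring bond once more. At 99% of the stretch of the path in which the bonds change the electronic energy at B3LYP-D3(BJ)/def2-SVP in the gas phase is 5.1 kcal/mol above the minimum at the reactant end of the path, with C7-C6 at 2.53 Å (bond order 0.12).

At 99% of that stretch the path is not yet at its end: the energy there lies 11.5 kcal/mol above the minimum at the product end of the path. The calculation gives a reaction energy of -6.4 kcal/mol in electronic energy between the minima at the two ends of the path at B3LYP-D3(BJ)/def2-SVP in the gas phase.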